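`C[Si](C)(C)O[C:9]([CH2:1][O:4][CH:3]=[CH2:2])=[CH2:5]>>C[Si](C)(C)O[C:9](=[CH2:1])[CH2:5][CH2:2][CH:3]=[O:4]`

`OC[C:9]([CH2:1][O:4][CH:3]=[CH2:2])=[CH2:5]>>OC[C:9](=[CH2:1])[CH2:5][CH2:2][CH:3]=[O:4]`

Taken from left to right as drawn, each of the two reactions is a Claisen-type [3,3]-sigmatropic rearrangement of an allyl vinyl or allyl aryl ether, sulfide or amine.

Both reactions share one labelled chain of six atoms: C2, C3, O4, C1, C9 and C5. On the left-hand side, O4 is an ether oxygen between C1 and C3; C3 carries a double bond to the terminal methylene C2, and C9 carries a double bond to the terminal methylene C5. On the right-hand side stands an open-chain aldehyde with C3 as its carbonyl carbon and O4 as its carbonyl oxygen, and C1 is a terminal methylene on C9. The right-hand side has a new bond, C2-C5, and the bond O4-C1 is lost. C3-O4 rises to a double bond and C1-C9 rises to a double bond, while C2-C3 drops to a single bond and C9-C5 drops to a single bond. The one group that is changed stands on C9 on both sides. C9 is itself an atom whose bonds change, and it is next to C5, an end of the new bond, and to C1, an end of the lost bond. In the trimethylsiloxy member, C9 bears an oxygen that carries silicon with three methyl groups; in the hydroxymethyl member, C9 bears a methylene carbon that carries a hydroxyl group.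

One definition serves both members: right-hand side less left-hand side, taken between the reactant and the product, each at its lowest located minimum; lower means more negative or less positive, and a lower member is named only where the two differ by more than 1.0 kcal/mol; gas phase and electronic energy are common to the four reaction energies; the same structures, those optimised at B3LYP-D3(BJ)/def2-SVP, are used at both levels.

At B3LYP-D3(BJ)/def2-SVP, -20.8 kcal/mol is computed as the reaction energy of the trimethylsiloxy member, -20.1 kcal/mol as that of the hydroxymethyl member; the two differ by 0.7 kcal/mol: too close to call.

The reaction energies at ωB97M-V/def2-TZVP are -20.2 kcal/mol (the trimethylsiloxy member) and -19.1 kcal/mol (the hydroxymethyl member); the two differ by 1.1 kcal/mol, with the trimethylsiloxy member the lower.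

The difference, the hydroxymethyl member's reaction energy less the trimethylsiloxy member's, is itself a reaction energy: that of a formal exchange, the hydroxymethyl member's reaction run forwards and the trimethylsiloxy member's run backwards.

From B3LYP-D3(BJ)/def2-SVP to ωB97M-V/def2-TZVP, +0.6 kcal/mol is the shift of the trimethylsiloxy member's reaction energy and +1.0 kcal/mol that of the hydroxymethyl member's; the difference was +0.7 kcal/mol and becomes +1.1 kcal/mol: a change of 0.4 kcal/mol.

For 1,459 counted pairs from 1,490 reactions of the class, signs aside, the median is 1.1 kcal/mol for a reaction energy's shift and 0.7 kcal/mol for a difference's change, and 1.5 kcal/mol bounds the change in eight pairs out of ten; 1,071 pairs can be ranked at B3LYP-D3(BJ)/def2-SVP, and at ωB97M-V/def2-TZVP the ranking is unchanged in 929, reversed in 1 and lost, as too close, in 141; this pair is one of the pairs counted for the class.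

If a pair is a new one of this class, no correction is applied: the difference at B3LYP-D3(BJ)/def2-SVP is taken over at ωB97M-V/def2-TZVP, and eight times out of ten that misses by 1.5 kcal/mol or less; in 929 of the 1,071 ranked pairs the lower member stays the same; one reaction energy alone shifts by 1.1 kcal/mol in the median, more than the 0.7 kcal/mol of a difference but short of double; agreement between the two settings is counted; the accuracy of either level is a separate matter.

Carried over unchanged, this pair's difference would be off by 0.4 kcal/mol, within the 1.5 kcal/mol allowed; the call is too close at B3LYP-D3(BJ)/def2-SVP; at ωB97M-V/def2-TZVP the lower reaction energy belongs to the trimethylsiloxy member.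

How often such an estimate holds was counted on some computed cases of the class; for further cases it may hold less often.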